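`[cH:5]1cc[n:3]([c:6]1-[c:4]1[n:2](c(=S)[nH][n:7]1)[CH2:1][C@H]1c2c(cccc2)C(O1)=O)[CH3:8]`

Start with the groups on either side of the bond C6-C4 in this molecule: `[cH:5]1cc[n:3]([c:6]1-[c:4]1[n:2](c(=S)[nH][n:7]1)[CH2:1][C@H]1c2c(cccc2)C(O1)=O)[CH3:8]`. Next to the axis, N3 bears a methyl group, C5 bears a hydrogen, N2 bears a methylene carbon and N7 is bare. The ring holding N3 is a pyrrole, and the ring holding N2 and N7 is a triazole with a thione on the carbon bonded to N2. The methylene on N2 leads to a five-membered lactone fused to a benzene ring, which sits several bonds out from the moving part. No bond forms or breaks along the path, and start and end are drawn alike. All the motion happens at C6-C4, the bond joining pyrrole and triazole. The step is a rotation around the bond that joins two aromatic rings, through the flat form. Going through the plane brings N3 past N7 and C5 past N2. Behind the energies and structures stands OrbMol v2, a neural network potential.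

The forecaster saw that the bond joined two five-membered rings, whose outward-splayed bonds left more room at the ortho positions than a pair of benzene rings offers. The forecaster reasoned that the electron-rich methylpyrrole donated into the electron-poor triazole thione, and that this conjugation favoured flatness. The contact of the methyl with N7 looked gentle, with only a lone pair on N7 and a methyl hydrogen that could even lean towards it, while the hydrogen on C5 pressed on the methylene on N2, which could turn its lactone group away and leave only a small hydrogen near H5. The other flat form, with the methyl against the methylene, looked much worse, and the forecaster judged that the start geometry leaned towards the arrangement with the methyl near N7. The two contacts together still seemed enough to hold the minimum well out of plane, as a compromise between conjugation and crowding. In the flat form, the recovered conjugation and a little splaying of the ring angles were judged to offset much of the strain, which left the forecaster with a modest barrier set by the H5 to methylene contact and the methyl to N7 compression.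

Now the energies from the calculation. The zero is the first minimum, in gas-phase electronic energy, where nothing else is named. The computation shows a barrier of 4.4 kcal/mol in electronic energy. The path was traced from one starting conformer. The guess for the barrier in electronic energy, 3.0 kcal/mol, proved 1.4 kcal/mol too low. The end lies 3.4 kcal/mol above the start in electronic energy. The profile also carries a return barrier of 1.0 kcal/mol in electronic energy. The same step carries a free energy barrier of 5.6 kcal/mol at 298 K (low modes treated after Grimme), and the free energy of the step at 298 K comes to 3.3 kcal/mol. The potential was fitted to ωB97M-V/def2-TZVPD.

Now the shape along the path. The twist of one ring against the other moves from about 50° through 6° in the transition state to about 45°. The guess for the twist at the start, 48°, lay about 2° too narrow. At the transition state the dihedral angle N3-C6-C4-N2 comes to -170°. On the edge where N3 faces N7, the closest contact at the transition state is H8···N7 at 2.58 Å. At the transition state, where C5 meets N2, H5···H1 is down to 2.03 Å. Last come the bond itself and the angle beside it. In the first minimum C6-C4 is 1.45 Å, at the saddle point 1.46 Å, in the second minimum 1.46 Å. The angle C6-C4-N7 is 125° in the first minimum, 123° at the saddle and 124° in the second minimum. The passage with N3 facing N2 was not computed.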